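Exam question: for the step `[CH2:8]=[S+:4][O-:5].CCOC(=O)[C:9]#[CH:3]>>CCOC(=O)[C:9]1=[CH:3][O:5][S:4][CH2:8]1`, how high is the barrier, and how does its number depend on the kind of energy quoted?

In the sulfine, C8 is a methylene end, doubly bonded to S4. S4 carries a formal positive charge and is bonded to O5, which carries a formal negative charge. In the alkyne, C9 bears the ethyl ester group and C3 bears a single hydrogen. The new bonds C8-C9 and O5-C3 form, C8-S4 drops to a single bond, and C9-C3 drops to a double bond. The product has a five-membered ring.

The step drawn here, read from left to right, is a 1,3-dipolar cycloaddition of a sulfine (a thiocarbonyl oxide) to an alkyne.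

The forecaster reasoned that the unsubstituted sulfine was an unstabilized dipole with a small frontier orbital gap to the alkyne. That should keep the barrier below that of a stabilized dipole. The loss of sulfur-oxygen double bond character should still cost something. The forecaster judged that two new bonds and a carbon-carbon double bond would outweigh the spent alkyne pi bond and a formal sulfur-oxygen double bond (a mistaken tally: as drawn, S4-O5 stays single, the sulfine spends its C8-S4 pi bond, and the carbon-carbon double bond is left over from the alkyne). The reaction should therefore be strongly downhill, though the weak sulfur-oxygen single bond in the ring should temper the gain.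

What follows is electronic energy at ωB97M-V/def2-TZVP on geometries from B3LYP-D3(BJ)/def2-SVP in the gas phase wherever nothing else is named, with each barrier counted from the separated molecules.

The step has an 18.3 kcal/mol barrier in electronic energy above the separated molecules at ωB97M-V/def2-TZVP//B3LYP-D3(BJ)/def2-SVP in the gas phase. The blind forecast of 15.0 kcal/mol for the barrier in electronic energy above the separated molecules at ωB97M-V/def2-TZVP//B3LYP-D3(BJ)/def2-SVP in the gas phase was 3.3 kcal/mol too low.

With zero-point energy included, the step shows a 19.5 kcal/mol barrier in electronic energy with zero-point energy above the separated molecules at ωB97M-V/def2-TZVP//B3LYP-D3(BJ)/def2-SVP in the gas phase. Counting in enthalpy, the calculation finds a 19.0 kcal/mol barrier in enthalpy above the separated molecules at ωB97M-V/def2-TZVP//B3LYP-D3(BJ)/def2-SVP in the gas phase. The harmonic free energy stands at a 31.2 kcal/mol barrier in free energy (harmonic, 1 atm) above the separated molecules at ωB97M-V/def2-TZVP//B3LYP-D3(BJ)/def2-SVP in the gas phase. Treating the low modes after Grimme gives a 32.1 kcal/mol barrier in free energy (low modes after Grimme, 1 atm) above the separated molecules at ωB97M-V/def2-TZVP//B3LYP-D3(BJ)/def2-SVP in the gas phase.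

A standard state is the reference pressure or concentration at which each species of a free energy is counted, and for a dissolved species it is a fixed molar concentration.

On the molar standard state, the harmonic treatment gives a 29.3 kcal/mol barrier in free energy (harmonic, 1 M) above the separated molecules at ωB97M-V/def2-TZVP//B3LYP-D3(BJ)/def2-SVP in the gas phase. With the low modes after Grimme on that same standard state, the step has a 30.2 kcal/mol barrier in free energy (low modes after Grimme, 1 M) above the separated molecules at ωB97M-V/def2-TZVP//B3LYP-D3(BJ)/def2-SVP in the gas phase.

The step leads to a reaction energy of -55.9 kcal/mol in electronic energy between the minima at the two ends of the path at ωB97M-V/def2-TZVP//B3LYP-D3(BJ)/def2-SVP in the gas phase. The geometry method has a reaction energy of -67.1 kcal/mol in electronic energy between the minima at the two ends of the path at B3LYP-D3(BJ)/def2-SVP in the gas phase. Last comes a reaction energy of -61.3 kcal/mol in electronic energy between the separate, relaxed molecules of the two sides at ωB97M-V/def2-TZVP//B3LYP-D3(BJ)/def2-SVP in the gas phase. The blind forecast of -38.0 kcal/mol for the reaction energy in electronic energy between the separate, relaxed molecules of the two sides at ωB97M-V/def2-TZVP//B3LYP-D3(BJ)/def2-SVP in the gas phase was 23.3 kcal/mol too high.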